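`CC(=O)/[CH:1]=[CH:5]/[CH:6]=[CH2:7].CC(=O)OC[CH:9]=[O:2]`

The bonds to be made are C7-C9 and C1-O2, in the step `CC(=O)/[CH:1]=[CH:5]/[CH:6]=[CH2:7].CC(=O)OC[CH:9]=[O:2]>>CC(=O)OC[C@@H:9]1[CH2:7][CH:6]=[CH:5][C@H:1](C(C)=O)[O:2]1`. C7 is the methylene end of the carbon chain, and C1, at the other end of that chain, bears the acetyl group. C9 is the aldehyde carbon of the second molecule, and it bears the acetoxymethyl group.

What else has to change in the drawing? C5-C1 drops to a single bond, C7-C6 drops to a single bond, and C6-C5 rises to a double bond. In the aldehyde, C9-O2 drops to a single bond. The product holds a six-membered ring of C1, C5, C6, C7, C9 and O2, and its one ring double bond stands between C5 and C6.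

The step drawn here, read from left to right, is a hetero-Diels-Alder reaction of a diene with a heterodienophile.

Where does the path between these structures come from? The saddle point and the minima on both sides were optimised at B3LYP-D3(BJ)/def2-SVP in gas phase. At that saddle point the reacting atoms form a ring of six atoms, and the transition state is endo, with the carbonyl of the acetyl group on C1 turned s-cis to the C5-C1 double bond. Every other level here is a single point on those geometries.

That leaves two open questions. How far apart do these levels place the barrier of this one saddle point, and what reaction energy does each give? For the energies that come next, unless the sentence names something else, read every energy as electronic energy at B3LYP-D3(BJ)/def2-SVP in the gas phase and every barrier as measured from the separated molecules.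

What does a single point at M06-2X/def2-TZVP do to the barrier? Set against B3LYP-D3(BJ)/def2-SVP, M06-2X/def2-TZVP//B3LYP-D3(BJ)/def2-SVP raises the barrier, counted from the separated molecules, by 8.2 kcal/mol; both barriers are in electronic energy in the gas phase.

The next single point uses PBE0-D3(BJ)/def2-SVP. Set against B3LYP-D3(BJ)/def2-SVP, PBE0-D3(BJ)/def2-SVP//B3LYP-D3(BJ)/def2-SVP lowers the barrier, counted from the separated molecules, by 1.6 kcal/mol; both barriers are in electronic energy in the gas phase.

The remaining one uses ωB97X-D/def2-SVP. Set against B3LYP-D3(BJ)/def2-SVP, ωB97X-D/def2-SVP//B3LYP-D3(BJ)/def2-SVP raises the barrier, counted from the separated molecules, by 3.6 kcal/mol; both barriers are in electronic energy in the gas phase.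

With the shifts settled, what are the barriers themselves? With the saddle point and the minima on both sides kept as optimised at B3LYP-D3(BJ)/def2-SVP, the barrier in electronic energy above the separated molecules in the gas phase comes to 16.2 kcal/mol at B3LYP-D3(BJ)/def2-SVP, 24.4 kcal/mol at M06-2X/def2-TZVP, 14.6 kcal/mol at PBE0-D3(BJ)/def2-SVP and 19.8 kcal/mol at ωB97X-D/def2-SVP.

Now the reaction energies, which compare the two starting molecules with the ring. The step carries a -25.1 kcal/mol reaction energy in electronic energy between the separate, relaxed molecules of the two sides at B3LYP-D3(BJ)/def2-SVP in the gas phase.

Next stands a -25.1 kcal/mol reaction energy in electronic energy between the separate, relaxed molecules of the two sides at M06-2X/def2-TZVP//B3LYP-D3(BJ)/def2-SVP in the gas phase. Then comes a -33.1 kcal/mol reaction energy in electronic energy between the separate, relaxed molecules of the two sides at PBE0-D3(BJ)/def2-SVP//B3LYP-D3(BJ)/def2-SVP in the gas phase. The row closes with a -31.2 kcal/mol reaction energy in electronic energy between the separate, relaxed molecules of the two sides at ωB97X-D/def2-SVP//B3LYP-D3(BJ)/def2-SVP in the gas phase.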